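`CC(C)[CH:3]([NH2:8])[CH:2](C)C.[O:5]=[CH2:6]`

I start with what is drawn. C3 carries N8 and two isopropyl groups. C2 is the central carbon of one of them, with two methyl groups on it. N8 is a primary amine nitrogen, and H8 is one of its two hydrogens. The partner is formaldehyde, with C6 double-bonded to O5. The whole step as drawn is `CC(C)[CH:3]([NH2:8])[CH:2](C)C.[O:5]=[CH2:6]>>[H]/[N:8]=[CH:3]/C(C)C.C[CH:2](C)[CH2:6][OH:5]`.

Now I list what must change. Two bonds form and two break. C6-C2 forms. O5-H8 forms. C2-C3 breaks. H8-N8 breaks. C3-N8 rises to a double bond, and C6-O5 drops to a single bond. The reacting atoms N8, H8, O5, C6, C2 and C3 form a ring of six atoms at the transition state. I fix that picture and move on.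

What should happen? The forecaster reasoned that a plain carbon-carbon single bond must break. It expected the migrating isopropyl group to carry negative character with only weak help from its two methyl groups. The forecaster concluded that the barrier should be high. It judged the two sides of the reaction to be roughly balanced, so the transition state should sit near the middle of the path. The forecaster argued that the nitrogen lone pair and the departing proton would drive the process. It expected C2-C3 to stretch substantially before C6-C2 had much substance. The forecaster pictured a single saddle and one continuous descent, so the path should run in one stage.

Now I walk the path. What follows is electronic energy at B3LYP-D3(BJ)/def2-SVP in the gas phase wherever nothing else is named, with each barrier counted from the complex of the two partners. By bond order is meant the Wiberg bond order in the IAO basis.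

I watch C2 and its two bonds, C2-C3 and C6-C2, with H8 on the side. 50% into the stretch of the path in which the bonds change, the electronic energy at B3LYP-D3(BJ)/def2-SVP in the gas phase stands at 63.0 kcal/mol above the complex of the two partners; C6-C2 is 2.28 Å long (bond order 0.36), O5-H8 is 1.59 Å long (0.14), C2-C3 is 2.48 Å long (0.35), H8-N8 is 1.05 Å long (0.75).

Where does the transition state lie? The transition state comes at 56% of the stretch of the path in which the bonds change. The blind forecast that the transition state would be central holds: the four forming and breaking bonds have made 41% of their change in bond order at the transition state, on average: by that measure (under 40% early, over 60% late) it is central; where it lies on the way, in per cent of the stretch, is another measure.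

How high is that saddle point? The calculation gives a 73.4 kcal/mol barrier in electronic energy above the complex of the two partners at ωB97M-V/def2-TZVP//B3LYP-D3(BJ)/def2-SVP in the gas phase. The path itself carries a 63.5 kcal/mol barrier in electronic energy above the complex of the two partners at B3LYP-D3(BJ)/def2-SVP in the gas phase. The blind forecast of 45.0 kcal/mol for the barrier in electronic energy above the complex of the two partners at B3LYP-D3(BJ)/def2-SVP in the gas phase came out 18.5 kcal/mol too low.

Do the bonds change together or one after the other? Along the path C2-C3 changes before H8-N8. On the sequence at C2, the blind forecast that C2-C3 would change before C6-C2 along the path has the numbers leaning its way: the bond orders put C2-C3 ahead, though not by enough on every measure for a firm call. And the two bonds at H8? Along the path H8-N8 and O5-H8 change together. The blind forecast that the path would run in one stage holds: the path runs in one stage.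

I turn to O5, H8 and N8 on the far side of the saddle. 99% into the stretch of the path in which the bonds change, the electronic energy at B3LYP-D3(BJ)/def2-SVP in the gas phase stands at 29.2 kcal/mol above the complex of the two partners; C6-C2 is 1.74 Å long (bond order 0.91), O5-H8 is 0.99 Å long (0.72), C2-C3 is 2.83 Å long (0.01), H8-N8 is 1.61 Å long (0.16). At 99% of that stretch the path is not yet at its end: the energy there lies 37.3 kcal/mol above the minimum at the product end of the path. The step has a reaction energy of -8.1 kcal/mol in electronic energy between the minima at the two ends of the path at B3LYP-D3(BJ)/def2-SVP in the gas phase. At this level and between these minima, the step is more downhill than the forecaster's guess of roughly balanced sides.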